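`CC[C:9]#[N+:3][O-:1].CO/[CH:7]=[CH:2]/C#N`

The ring in which the bonds change has five atoms: C9, N3, O1, C7 and C2. Three of them come from one molecule and two from the other. The molecule that brings three is propanenitrile oxide, `CC[C:9]#[N+:3][O-:1]`. It is a short chain: an ethyl group sits on C9, a triple bond joins C9 to N3, and O1 hangs on N3. As drawn, N3 carries a positive charge and O1 a negative one, so the molecule as a whole is neutral. The molecule that brings two is the alkene `CO/[CH:7]=[CH:2]/C#N`. C7 carries a methoxy group, attached through its oxygen, and one hydrogen. C2 carries a cyano group and one hydrogen. The drawing is (E), with the methoxy and cyano groups on opposite sides of the double bond. Both ends of each reacting unit are used: C9-C2 forms at one end of the alkene and O1-C7 forms at the other. In the same step, C9-N3 drops to a double bond and C2-C7 drops to a single bond. Nothing leaves, and every atom of the two molecules ends up in the product. That product is `CC[C:9]1=[N:3][O:1][C@H:7](OC)[C@H:2]1C#N`, a five-membered ring with an oxygen and a nitrogen side by side. Going round the ring from the ethyl-bearing carbon, the drawing runs C9, N3, O1, C7, C2 and back to C9. The ethyl group stays on C9, now the carbon of the ring's double bond. The methoxy group stays on C7, which is bonded to the ring oxygen O1. The cyano group stays on C2, which lies between C7 and C9. C7 and C2 each keep their hydrogen, and each is drawn as a stereocentre.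

This reaction's class has a card, which rests on 33 reactions of our own computing; each is, as drawn, a 1,3-dipolar cycloaddition of a nitrile oxide to an alkene, and has a path that joins its two ends; all of them pair a nitrile oxide with an (E)-1,2-disubstituted alkene, and vary in the group on the nitrile oxide's carbon and in the (E) group on the beta carbon of the unsaturated nitrile. The level is ωB97M-V/def2-TZVP//B3LYP-D3(BJ)/def2-SVP in the gas phase, the energies are electronic, and a barrier counts from the separated molecules. Eight of ten barriers of the card lie between 10.8 kcal/mol and 21.3 kcal/mol; the median is 14.0 kcal/mol. How far such an estimate carries, the members show: left out in turn and given the median of the others, they are missed by 4.5 kcal/mol on the mean; for 9% of them the estimate lies within two kcal/mol. The card's estimate for this reaction, made without it, comes to 15.1 kcal/mol. Computed for this reaction itself, the barrier is 11.8 kcal/mol. Against the card's middle eight tenths this barrier lies inside the span. The estimate is 3.3 kcal/mol too high; this miss is smaller than the card's mean error, 4.5 kcal/mol. At the saddle point, for C9-C2 the card's middle eight tenths run from 2.04 Å to 2.20 Å, the card's estimate is 2.13 Å, the calculated length 2.19 Å; for O1-C7 the card's middle eight tenths run from 2.25 Å to 2.45 Å, the card's estimate is 2.32 Å, the calculated length 2.25 Å. Judged by how far the bond changes have come, the transition state is early.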